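Exam question: trace how the two partners drawn below join into one ring, and give the height of the barrier on the way.

At the reactant end of the path stand two separate partners, and the reaction as drawn is `[CH2:6]=[NH+:2][CH2-:4].COC(OC)[C:7]#[C:8]C>>COC(OC)[C:7]1=[C:8](C)[CH2:6][NH:2][CH2:4]1`. As drawn, from left to right, this step is a 1,3-dipolar cycloaddition of an azomethine ylide to an alkyne.

One partner, `[CH2:6]=[NH+:2][CH2-:4]`, is a chain of three heavy atoms. C6 at one end carries two hydrogens and is doubly bonded to the central N2. N2 carries one hydrogen and a positive formal charge. C4 at the other end is singly bonded to N2, carries two hydrogens and has a negative formal charge. The other partner, `C[C:8]#[C:7]C(OC)OC`, has a carbon-carbon triple bond between C7 and C8. C7 bears the carbon with the two methoxy groups, and C8 bears a methyl group.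

Reading the product, `COC(OC)[C:7]1=[C:8](C)[CH2:6][NH:2][CH2:4]1`, gives the bond changes. Two bonds form, C6-C8 and C4-C7. The drawn ring holds N2, C4, C7, C8 and C6, five atoms in all, and N2 is neutral in it with its one hydrogen. C6-N2 drops to a single bond. C8-C7 is drawn triple in the alkyne and double in the ring, where C7 keeps the methoxy-bearing group and C8 keeps the methyl group.

For the energies, the level is B3LYP-D3(BJ)/def2-SVP in the gas phase, the energies are given in electronic energy and a barrier is counted from the complex of the two partners, unless something else is named. For the bonds, by bond order is meant the Wiberg bond order in the IAO basis.

The atoms to look at are the two pairs that are to be joined, C6 with C8 and C4 with C7. 1% into the stretch of the path in which the bonds change, the electronic energy at B3LYP-D3(BJ)/def2-SVP in the gas phase stands at 9.6 kcal/mol above the complex of the two partners; C6-C8 is 2.91 Å long (bond order 0.05), C4-C7 is 2.86 Å long (0.05).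

Where does the transition state lie? The transition state comes at 31% of the stretch of the path in which the bonds change.

The same two pairs, C6 with C8 and C4 with C7, are the ones to read there. 31% into the stretch of the path in which the bonds change, the electronic energy at B3LYP-D3(BJ)/def2-SVP in the gas phase stands at 11.6 kcal/mol above the complex of the two partners; C6-C8 is 2.55 Å long (bond order 0.19), C4-C7 is 2.50 Å long (0.18).

How far have the bond changes come at this saddle point? Judged by how far the bond changes have come at the transition state, 18% on average (under 40% early, over 60% late), the transition state is early; the per cent of the stretch says where it lies on the way, which is another measure.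

How high is the climb to it? The calculation gives an 11.6 kcal/mol barrier at B3LYP-D3(BJ)/def2-SVP in the gas phase, in electronic energy, above the complex of the two partners, beside a 10.4 kcal/mol barrier at ωB97M-V/def2-TZVP//B3LYP-D3(BJ)/def2-SVP in the gas phase, in electronic energy, above the complex of the two partners.

Do C6-C8 and C4-C7 change together or one after the other? Along the path C6-C8 and C4-C7 change together, and C6-C8 and C4-C7 are about equally far along at the transition state.

At what point of the stretch is each of the two new bonds in the middle of its change? C6-C8 reaches half of its change at 56% of the stretch of the path in which the bonds change, and C4-C7 reaches half of its change at 56% of that stretch.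

The path has a single stage.

The point at 31% of the stretch of the path in which the bonds change is not the path's end: its energy stands 83.4 kcal/mol above the minimum at the product end of the path. The step has a reaction energy of -71.8 kcal/mol at B3LYP-D3(BJ)/def2-SVP in the gas phase, in electronic energy, between the minima at the two ends of the path.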